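Bonds to make and break in `C/[N:7]=[CH:8]/C.C[NH:1][CH2:2]C>>C[N:7]([C@H:8](C)[NH:1]C)[CH2:2]C`: N1-C8 and C2-N7 form, C2-N1 breaks. A class means here the same pattern of bonds that form, break or change their order, between the same elements; its members are steps of two public data sets, computed anew. C8-N7 also belongs on my list: drawn double in the reactant, it drops to a single bond.

Now the two molecules, so I can reread this later. One is the imine `C/[N:7]=[CH:8]/C`. Its N7 carries a methyl group and is double-bonded to C8, and C8 carries one hydrogen and a methyl group. The other is the secondary amine `C[NH:1][CH2:2]C`. Its N1 carries a methyl group, one hydrogen and an ethyl group. C2 is the methylene carbon of that ethyl group, bonded to N1 and bearing two hydrogens and a methyl group. Both molecules are neutral and open-chain, and every substituent on the reacting atoms is a plain alkyl group or a hydrogen.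

Four atoms carry the whole change: N1, C2, N7 and C8. At the saddle point they form a ring of four atoms, running N1, C8, N7, C2 and back to N1. C2 is the atom that swaps one nitrogen for another. C8 stays bonded to N7 and picks up N1 as a new partner. No hydrogen changes place in this step: the one on N1 stays on N1, and the one on C8 stays on C8.

Two molecules go in and one comes out, `C[CH2:2][N:7](C)[C@H:8](C)[NH:1]C`. New in it: the ethyl group now sits on N7, which bears three carbons and has lost its double bond. C8 bears two nitrogens beside its hydrogen and methyl group, and is drawn as a stereocentre of one set configuration. N1 bears C8 where the ethyl group used to be.

Counted from the separated molecules: electronic energies, gas phase, geometries from B3LYP-D3(BJ)/def2-SVP throughout. -1.3 kcal/mol: by so much this step's barrier moves from M06-2X/def2-TZVP, 74.7 kcal/mol, to ωB97M-V/def2-TZVP, 73.4 kcal/mol. In its class, 106 steps computed alike, the same change comes to -0.8 kcal/mol in the median and to between -1.7 kcal/mol and 0.0 kcal/mol in eight of ten: this step lies inside that span. What to allow for on a next step of this class computed alike: 0.9 kcal/mol around the barrier at M06-2X/def2-TZVP with the class's median added, as in eight of ten or more of these steps. For this step too the sum came within the allowance: 73.9 kcal/mol, 0.5 kcal/mol from its barrier at ωB97M-V/def2-TZVP; without the median added the miss is 1.3 kcal/mol; this step is one of the 106 steps counted.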